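Let us put the two structures on the board, `[H]/N=[C:2](C)/[N+:5]([O-:7])=[N:4]/C` on the left and `[H]/N=[C:2](\C)[N:4](C)[N:5]=[O:7]` on the right, and begin where the forecaster began. On first seeing them, the forecaster thought of a migration of a carbon substituent from one nitrogen to its neighbour. We can read the same off the drawing. C2 carries an imine nitrogen and a methyl group, and on the left it is attached to N5, the nitrogen with the formal positive charge and the oxide O7. N4 is doubly bonded to N5 and carries a methyl group. On the right C2 sits on N4, and N5 and O7 are drawn as a nitroso group. In the labels, N4-C2 forms and C2-N5 breaks.

The forecaster reasoned that the only sensible route would be a three-centre arrangement, and it pictured C2 bridging both nitrogens at once. It argued that the imine nitrogen next to C2 could support positive character on the migrating carbon. It thought that the oxide would pull the step toward the nitroso side. Even so, the forecaster expected poor overlap in the bridge, and it expected that the old bond would have to stretch a good way before the new one paid anything back. From this the forecaster inferred that the climb would be a demanding one. For the geometry, it pictured the carbon almost equidistant from the two nitrogens, with the new bond expected to be the slightly longer of the pair. The forecaster concluded that the saddle point would lie in the middle of the path.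

Now we turn to the optimised structures, geometry before energy. At the start, the bond that has to go appears as C2-N5 at 1.50 Å at the reactant end of the path. At the saddle point, which carries a single imaginary frequency of 535i cm-1, we find C2-N5 at 1.69 Å at the transition state. On this distance, the forecast of 1.90 Å for C2-N5 is 0.21 Å longer than the calculated value. The other arm of the bridge is N4-C2 at 1.81 Å. The forecast of 1.95 Å for N4-C2 is 0.14 Å longer than the calculated value and counts as a hit. For reference, the finished bond is N4-C2 at 1.41 Å at the product end of the path.

Next we ask how the two arms move along the path. One convention goes on the board here: charges are IAO charges and bond orders are Wiberg bond orders in the IAO basis, at B3LYP-D3(BJ)/def2-SVP. The bridge shows a bond order of 0.43 for N4-C2 at the transition state and a bond order of 0.52 for C2-N5. As for the course of the path, along the path N4-C2 and C2-N5 change together, and the path runs in one stage.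

Then the energy, and for that we need a second convention: energies are given in electronic energy at ωB97M-V/def2-TZVP//B3LYP-D3(BJ)/def2-SVP in the gas phase, unless something else is named, and a barrier is counted from the minimum at the reactant end of the path. Across the whole step the calculation gives a -18.2 kcal/mol reaction energy in electronic energy between the minima at the two ends of the path at ωB97M-V/def2-TZVP//B3LYP-D3(BJ)/def2-SVP in the gas phase. The climb to the bridge comes out as a barrier in electronic energy above the minimum at the reactant end of the path at ωB97M-V/def2-TZVP//B3LYP-D3(BJ)/def2-SVP in the gas phase that comes to 41.6 kcal/mol. Concerning that height, the blind forecast of 42.0 kcal/mol for the barrier in electronic energy above the minimum at the reactant end of the path at ωB97M-V/def2-TZVP//B3LYP-D3(BJ)/def2-SVP in the gas phase lies 0.4 kcal/mol over the calculated value and counts as a hit.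

What remains is where on the path the saddle point sits. In terms of progress, on average the two forming and breaking bonds stand at 40% of their change in bond order at the transition state. For the position itself, the blind forecast that the transition state would be central does not hold: this is an early transition state.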